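Notes to self, structures first: `CO[C@H:8]1[CH:5]=[C:6](C[Si](C)(C)C)[C:9]1=O>>CO/[CH:8]=[CH:5]/[C:6](C[Si](C)(C)C)=[C:9]=O`. The reactant is a four-membered ring with a ketone in it. C9 is the carbonyl carbon. One neighbour of C9 is C8, which carries the methoxy group and a hydrogen. The other neighbour is C6, which carries the trimethylsilylmethyl group. C5 has a hydrogen and nothing else as a substituent, and it links C8 to C6 through its double bond to C6. On the right-hand side the ring is gone: the methoxy group is still on C8, which now ends an open chain, and C9 keeps its oxygen and is double-bonded to C6 as well.

As drawn, from left to right, this step is an electrocyclic ring opening of a cyclobutenone to a vinylketene.

C9-C8 breaks and the ring opens. C9-C6 rises to a double bond, C5-C8 rises to a double bond, and C6-C5 drops to a single bond.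

The methoxy group on C8 should rotate outward and lower the barrier. The trimethylsilylmethyl group on C6 should perturb it slightly. The forecaster reasoned that turning the ketone into a ketene would be unfavourable. Conjugation of the methoxy group in the open chain should keep the step from being strongly uphill. The forecaster concluded that the step would be close to thermoneutral. It reasoned that such a step should have a central transition state. The whole path should be a single stage, with one transition state and no intermediate.

Now the path. Unless something else is named, an energy here is an electronic energy at B3LYP-D3(BJ)/def2-SVP in the gas phase, and a barrier is counted from the minimum at the reactant end of the path. Bond orders are Wiberg bond orders in the IAO basis and charges are IAO charges.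

Take C9-C8 as the bond to watch: at 1% of the stretch of the path in which the bonds change the electronic energy at B3LYP-D3(BJ)/def2-SVP in the gas phase is 6.8 kcal/mol above the minimum at the reactant end of the path, with C9-C8 at 1.63 Å (bond order 0.85). At what point is C9-C8 midway through its change? C9-C8 is half changed at 57% of the stretch of the path in which the bonds change. And where does the transition state lie? The transition state comes at 62% of that stretch. The blind forecast that the transition state would be central holds: judged by how far the bond changes have come, the transition state is central.

The climb to it comes out as a barrier in electronic energy above the minimum at the reactant end of the path at B3LYP-D3(BJ)/def2-SVP in the gas phase that comes to 23.4 kcal/mol. Beside it stands a barrier in electronic energy above the minimum at the reactant end of the path at ωB97M-V/def2-TZVP//B3LYP-D3(BJ)/def2-SVP in the gas phase that comes to 27.0 kcal/mol. On the height, the blind forecast of 26.0 kcal/mol for the barrier in electronic energy above the minimum at the reactant end of the path at B3LYP-D3(BJ)/def2-SVP in the gas phase was 2.6 kcal/mol too high. As for the shape of the path, the blind forecast that the path would run in one stage holds: along the path the bonds change in one stage.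

Back to C9-C8: at 74% of the stretch of the path in which the bonds change the electronic energy at B3LYP-D3(BJ)/def2-SVP in the gas phase is 20.3 kcal/mol above the minimum at the reactant end of the path, with C9-C8 at 2.26 Å (bond order 0.22). The point at 74% of that stretch is not the path's end: its energy stands 19.4 kcal/mol above the minimum at the product end of the path. The calculation gives a reaction energy of 0.9 kcal/mol in electronic energy between the minima at the two ends of the path at B3LYP-D3(BJ)/def2-SVP in the gas phase.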